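What barrier does this step have in two kinds of calculation, and what do I allow for on a next step of its class? Let us start with the step as drawn, and then read off the groups that sit on its reacting atoms: `C[C:9]12C[CH:6]1[C:8](=O)[NH:4]2>>C[C:9]1=[CH:6]C1.O=[C:8]=[NH:4]`. By its class are meant the steps of two public data sets, computed anew, that share its pattern of bonds formed, broken and changed in order between the same elements.

C9 is a quaternary carbon: it bears a methyl group and is bonded to N4, to C6 and to an unlabelled methylene carbon. C6 bears one hydrogen and is bonded to that same methylene carbon, to C9 and to C8. C8 is a carbonyl carbon, bonded to its oxygen, to C6 and to N4. N4 bears one hydrogen and is bonded to C8 and C9, and the link between C8 and N4 makes this an amide.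

The reactant is bicyclic, and its two rings share the C9-C6 bond. One ring has three carbon atoms: C9, C6 and the methylene carbon. The other is a four-membered lactam made up of C9, C6, C8 and N4.

Two bonds break in this step, C6-C8 and C9-N4, and they lie opposite each other in the lactam ring. One molecule thereby becomes two. C9-C6 rises to a double bond, which gives methylcyclopropene, with the methyl group on C9 and the hydrogen on C6. N4-C8 rises to a double bond, which gives isocyanic acid, where C8 now bears two double bonds and N4 bears its hydrogen. At the saddle point the reacting atoms form a ring of four atoms.

Barriers from the minimum at the reactant end of the path, in electronic energy, in the gas phase, on geometries optimised at B3LYP-D3(BJ)/def2-SVP. The barrier of this step: 60.7 kcal/mol at M06-2X/def2-TZVP; 61.5 kcal/mol at ωB97M-V/def2-TZVP; the move, +0.8 kcal/mol. Among the 85 steps of its class computed alike the median move is +0.6 kcal/mol; between -0.3 kcal/mol and +1.7 kcal/mol lie eight of ten: this step lies inside that span. A next step of this class computed alike: its barrier at M06-2X/def2-TZVP plus the class's median, give or take 1.1 kcal/mol, is what to expect at ωB97M-V/def2-TZVP: it held in eight of ten or more of these steps. For this step too the sum came within the allowance: 61.3 kcal/mol, 0.2 kcal/mol from its barrier at ωB97M-V/def2-TZVP; taken as it is, the barrier at M06-2X/def2-TZVP misses that at ωB97M-V/def2-TZVP by 0.8 kcal/mol; this step is one of the 85 steps counted.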